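In `N#C[C:7]1=[CH:3]C[CH:5]=[CH:8]1.C[C:4]#[C:2]C#N>>C[C:4]1=[C:2](C#N)[C@@H:5]2C[C@H:3]1[C:7](C#N)=[CH:8]2` two new bonds have to be made, C3-C4 and C5-C2. As drawn, C3-C7 drops to a single bond, C8-C5 drops to a single bond, C7-C8 rises to a double bond, and the triple bond C4-C2 ends up as a double bond. As drawn, from left to right, this step is a Diels-Alder reaction with an alkyne as the dienophile.

Look at the partners. The ring partner is a cyclopentadiene with a cyano group on C7 and a methylene carbon linking C3 and C5. The chain partner has a methyl group on C4 and a cyano group on C2. In the product, C3, C4, C2, C5, C8 and C7 make up a new six-membered ring, and the methylene carbon bridges C3 and C5. Both cyano groups are still there, one on C7 and one on C2.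

What I want from a calculation is one number for how hard this step is. Yet one saddle point can be quoted as several different numbers, all correct, so the first job is to say which number is meant. How high is the climb on the chosen footing? How far does it move when the method changes and the structures stay put? And how far does it move when the surroundings change?

To keep the bookkeeping straight, unless the sentence names something else, read every energy as electronic energy at ωB97M-V/def2-TZVP on geometries from B3LYP-D3(BJ)/def2-SVP in the gas phase and every barrier as measured from the separated molecules. In the calculation, the climb to the saddle point comes out as a barrier that comes to 19.3 kcal/mol above the separated molecules, in electronic energy at ωB97M-V/def2-TZVP//B3LYP-D3(BJ)/def2-SVP in the gas phase.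

Now the method. The atoms stay where they are, and only the recipe for the energy changes. Keeping the structures of the saddle point and of the minima on both sides as B3LYP-D3(BJ)/def2-SVP gave them, the barrier in electronic energy above the separated molecules in the gas phase is 13.7 kcal/mol at B3LYP-D3(BJ)/def2-SVP, 21.3 kcal/mol at B3LYP/6-31G(d), 12.4 kcal/mol at B3LYP-D3(BJ)/6-31G(d), 19.4 kcal/mol at ωB97X-D/6-311+G(d,p) and 19.3 kcal/mol at ωB97M-V/def2-TZVP.

When I compare two quoted barriers, I want the gap between recipes stated outright. Set against B3LYP-D3(BJ)/def2-SVP, B3LYP/6-31G(d)//B3LYP-D3(BJ)/def2-SVP raises the barrier, counted from the separated molecules, by 7.6 kcal/mol; both barriers are in electronic energy in the gas phase. In the same way, set against B3LYP-D3(BJ)/def2-SVP, B3LYP-D3(BJ)/6-31G(d)//B3LYP-D3(BJ)/def2-SVP lowers the barrier, counted from the separated molecules, by 1.3 kcal/mol; both barriers are in electronic energy in the gas phase. Likewise, set against B3LYP-D3(BJ)/def2-SVP, ωB97X-D/6-311+G(d,p)//B3LYP-D3(BJ)/def2-SVP raises the barrier, counted from the separated molecules, by 5.7 kcal/mol; both barriers are in electronic energy in the gas phase.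

The surroundings come next, one model at a time. Taking the cases in turn, at B3LYP-D3(BJ)/def2-SVP, in electronic energy, a conductor-like polarizable continuum model of acetonitrile in place of the gas phase moves the barrier, counted from the separated molecules, by 0.4 kcal/mol: the two values count as about the same. Next, at B3LYP-D3(BJ)/def2-SVP, in electronic energy, the SMD (solvation model based on density) continuum model of acetonitrile in place of the gas phase moves the barrier, counted from the separated molecules, by 1.0 kcal/mol: the two values count as about the same. Turning to the other solvent, at B3LYP-D3(BJ)/def2-SVP, in electronic energy, a conductor-like polarizable continuum model of toluene in place of the gas phase moves the barrier, counted from the separated molecules, by 0.2 kcal/mol: the two values count as about the same. In the final case, at B3LYP-D3(BJ)/def2-SVP, in electronic energy, the SMD (solvation model based on density) continuum model of toluene in place of the gas phase raises the barrier, counted from the separated molecules, by 1.6 kcal/mol.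

That leaves where the step leads, which is the bridged product `CC1=C(C#N)[C@H]2C=C(C#N)[C@@H]1C2`. The path has a reaction energy of -26.8 kcal/mol between the minima at the two ends of the path, in electronic energy at B3LYP-D3(BJ)/def2-SVP in the gas phase. The same path has a reaction energy of -30.6 kcal/mol between the minima at the two ends of the path, in electronic energy at ωB97M-V/def2-TZVP//B3LYP-D3(BJ)/def2-SVP in the gas phase.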